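In `[CH:4]#[N+:8][S-:9].C[N:2]=[CH2:1]>>C[N:2]1[S:9][N:8]=[CH:4][CH2:1]1`, C4-C1 and S9-N2 are the new bonds to be made, C1-N2 drops to a single bond, and C4-N8, triple on the left, is double on the right. The step drawn here, read from left to right, is a 1,3-dipolar cycloaddition of a nitrile sulfide to an imine. This way round is one of two ways in which these two partners could add; calculation alone does not settle which way such partners take in an experiment. The left side holds two molecules. One is the nitrile sulfide `[CH:4]#[N+:8][S-:9]`, an open chain of three heavy atoms, in which C4 carries a single hydrogen, N8 a formal positive charge and S9 a formal negative charge. The other is the imine `[CH2:1]=[N:2]C`, neutral as drawn: C1 is a methylene end, and N2 carries a methyl group. The right side holds one neutral molecule, `C[N:2]1[CH2:1][CH:4]=[N:8][S:9]1`, a five-membered ring that contains one sulfur, two nitrogen and two carbon atoms. Neither formal charge of the nitrile sulfide remains there. In the ring, N8 stands between S9 and C4, and N2 between S9 and C1. Both reaction energies are taken between the separate, relaxed molecules of the two sides, the reactant side's energy being taken off the product side's; throughout this class two molecules become one; a single level serves throughout, B3LYP-D3(BJ)/def2-SVP in the gas phase, for geometries and harmonic frequencies too. The electronic reaction energy of this step, -32.1 kcal/mol, becomes -27.3 kcal/mol with zero-point energy: the correction amounts to +4.8 kcal/mol. Zero-point energy is what vibrations hold even at absolute zero; where two molecules join, part of their translation and rotation turns into new vibrations, which add to the product side's zero-point energy. For the 22,029 computed steps of whatever class in which two molecules become one, the largest with 28 non-hydrogen atoms, the corrections centre on a median of +4.5 kcal/mol, with four in five between +3.4 kcal/mol and +5.6 kcal/mol; where no class is known, add 4.5 kcal/mol to the electronic reaction energy and keep a margin of 1.1 kcal/mol. That margin comes from the classes counted, most of them cycloadditions, and holds less often outside them. Set apart as this class, 69 counted steps show a median correction of +3.9 kcal/mol, with +3.4 kcal/mol to +4.7 kcal/mol for four in five; this step's own correction lies over that range. With the class known, add 3.9 kcal/mol to a further step's electronic reaction energy to get the one with zero-point energy, with a margin of 0.8 kcal/mol (how far that range reaches from its median); the two margins come from how far the corrections scatter; the error of the level itself is in neither. This step by the coarser rule: -27.6 kcal/mol, against -27.3 kcal/mol from the calculation, a gap of 0.3 kcal/mol, inside that rule's margin of 1.1 kcal/mol. The class's rule on this step: -32.1 kcal/mol plus 3.9 kcal/mol gives -28.2 kcal/mol, 0.9 kcal/mol from the computed -27.3 kcal/mol, outside the class's margin of 0.8 kcal/mol; the nearer estimate is the coarser one. On the same geometries the more reliable ωB97M-V/def2-TZVP gives this step an electronic reaction energy of -40.8 kcal/mol.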